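`C[C:2]#[N+:7][C-:9](c1ccoc1)[CH:6]=[CH2:4]>>C[C:2]1=[N:7][C:9](c2ccoc2)=[CH:6][CH2:4]1`

`CO[C-:9]([CH:6]=[CH2:4])[N+:7]#[C:2]C>>CO[C:9]1=[CH:6][CH2:4][C:2](C)=[N:7]1`

As drawn, from left to right, either reaction is a 1,5-electrocyclisation of a C-vinyl nitrile ylide.

Whichever member you pick up, the working part of the molecule is the same: a methyl group on C2, C2 triple-bonded to N7, N7 joined to C9, and a vinyl group on C9 made up of C6 and C4. N7 carries the formal plus charge and C9 the formal minus charge. In the 3-furyl member and the methoxy member alike, one new bond forms, C2-C4, and that closes the ring. As drawn, no bond breaks. In the same step C9-C6 rises to a double bond and C6-C4 drops to a single bond. The one group that is changed sits on C9: the 3-furyl member has a 3-furyl group there, joined through a ring carbon, and the methoxy member has a methoxy group, joined through its oxygen. C9 is an atom of the new ring but neither end of the new bond; it stands next to C6 and N7, two bonds from C2 and two from C4. Each product is a neutral five-membered ring with one nitrogen. In it C2 has the methyl group and a double bond to N7, C4 is a methylene, and C9 still bears the changed group.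

Both members' barriers are counted from the reactant at its lowest located minimum; every barrier below is an electronic energy in the gas phase; one set of geometries, from B3LYP-D3(BJ)/def2-SVP, serves both levels; at 1.0 kcal/mol or less a gap counts as too close to call.

At B3LYP-D3(BJ)/def2-SVP, the 3-furyl member has a barrier of 11.8 kcal/mol and the methoxy member one of 10.1 kcal/mol; the gap is 1.7 kcal/mol, and the lower barrier is the methoxy member's.

For the 3-furyl member the barrier at B3LYP-D3(BJ)/def2-TZVP is 11.1 kcal/mol, for the methoxy member it is 9.6 kcal/mol: the methoxy member has the lower one, by 1.5 kcal/mol.

The change from B3LYP-D3(BJ)/def2-SVP to B3LYP-D3(BJ)/def2-TZVP moves the 3-furyl member's barrier by -0.7 kcal/mol and the methoxy member's by -0.5 kcal/mol: the gap (the methoxy member's barrier less the 3-furyl member's) goes from -1.7 kcal/mol to -1.5 kcal/mol and so moves by 0.2 kcal/mol.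

With 112 pairs of 98 reactions of this class counted, a gap moves by 0.2 kcal/mol in the median where a barrier moves by 0.5 kcal/mol (sizes alone), and by 0.5 kcal/mol or less in eight pairs of ten; counted over the 57 pairs whose gap is called at B3LYP-D3(BJ)/def2-SVP: the same order at B3LYP-D3(BJ)/def2-TZVP in 51, the other order in none, too close to call in 6; this pair is among those counted.

When a further pair of the class is taken up, what the gap is at B3LYP-D3(BJ)/def2-SVP serves as the estimate at B3LYP-D3(BJ)/def2-TZVP, and 0.5 kcal/mol is what eight of ten keep within; a barrier by itself moves by 0.5 kcal/mol in the median, at least twice as far as a gap (0.2 kcal/mol); these numbers leave aside how near either level comes to the truth.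

For this pair the gap's move is 0.2 kcal/mol: within the 0.5 kcal/mol of eight in ten; the methoxy member has the lower barrier at B3LYP-D3(BJ)/def2-SVP and at B3LYP-D3(BJ)/def2-TZVP alike: the order holds.

How often such an estimate holds was counted on some computed cases of the class; for further cases it may hold less often.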